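`c1ccc(C[S@:9]([S:1][CH3:5])=[O:4])cc1`

What has to be made and broken among H5, C5, O4, S1 and S9 in `c1ccc(C[S@:9]([S:1][CH3:5])=[O:4])cc1>>[CH2:5]=[S:1].c1ccc(C[S:9][OH:4])cc1`?

The step drawn here, read from left to right, is a syn elimination of a thiosulfinate over five centres, giving a thiocarbonyl compound and a sulfenic acid.

What enters? A single molecule. S9 carries O4 through a double bond, a benzyl group and S1, and it is drawn as a stereocentre. S1 links S9 to the methyl carbon C5, and H5 is one of the three hydrogens on C5.

What comes out? Two molecules. The thiocarbonyl compound is the methylene carbon C5 double-bonded to S1, with its two remaining hydrogens and nothing else. The sulfenic acid has S9 bonded to the benzyl group and to O4, and O4 bears the former H5. S9 has only these two partners and is drawn with no stereo mark.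

Which bonds are new and which are gone? H5-O4 forms. H5-C5 breaks, and H5 passes from C5 to O4. S1-S9 breaks, and this bond is the one link between the two product molecules.

Which bonds remain but change as drawn? C5-S1 rises to a double bond. S9-O4 drops to a single bond.

Which atoms make up the ring? At the transition state the reacting atoms form a ring of five atoms, running H5, C5, S1, S9, O4 and back to H5.

What sits on S9 beyond the ring? The benzyl group joins S9 through its methylene carbon, which bears the phenyl ring.

A reaction energy is the difference between the separate, relaxed molecules of the two sides; both levels are run on one set of geometries, from B3LYP-D3(BJ)/def2-SVP; the comparison is of electronic energies in the gas phase. From M06-2X/def2-TZVP to ωB97M-V/def2-TZVP this step's reaction energy goes from 26.4 kcal/mol to 27.3 kcal/mol, a shift of +0.9 kcal/mol. In this class, with 83 steps counted, the shift has its median at +1.5 kcal/mol; +0.9 kcal/mol to +2.0 kcal/mol holds eight of ten; among those counted, this step lies at the lower end of that span. For a further step in this class, the reaction energy at ωB97M-V/def2-TZVP is estimated as the one at M06-2X/def2-TZVP plus 1.5 kcal/mol, allowing 0.6 kcal/mol, as far as that span reaches from the median; that margin is on the change of level alone. On this step: 26.4 kcal/mol plus 1.5 kcal/mol gives 27.9 kcal/mol; the calculation at ωB97M-V/def2-TZVP has 27.3 kcal/mol, a gap of 0.6 kcal/mol, inside the margin.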